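I start with the drawing: `COc1cccc([C:2](=[O:8])[CH2:6][SiH3:7])c1>>COc1cccc([C:2]([O:8][SiH3:7])=[CH2:6])c1`. C2 carries the carbonyl oxygen O8 and a benzene ring with a methoxy group on it. Next to C2 sits the methylene carbon C6, and C6 carries the silyl group through Si7. On the right side, Si7 sits on O8 and C6 is a methylene end. So Si7-O8 forms and Si7-C6 breaks. C2-O8 drops to a single bond, and C6-C2 rises to a double bond. The step drawn here, read from left to right, is a 1,3-shift of a silyl group from carbon to oxygen.

Now I fix the geometry. The saddle point and the minima on both sides were optimised at B3LYP-D3(BJ)/def2-SVP in the gas phase. Every other level is a single point on those geometries. I have three open questions. How high is the barrier? What is the reaction energy? How far do these numbers differ from level to level?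

Energies are given in electronic energy at B3LYP-D3(BJ)/def2-SVP in the gas phase and a barrier is counted from the reactant at its lowest located minimum, unless something else is named. I take the geometry's own level to begin with. The calculation gives a 31.3 kcal/mol barrier in electronic energy above the reactant at its lowest located minimum at B3LYP-D3(BJ)/def2-SVP in the gas phase. For the two ends of the step I note a reaction energy that comes to -3.1 kcal/mol in electronic energy between the reactant and the product, each at its lowest located minimum at B3LYP-D3(BJ)/def2-SVP in the gas phase.

Now I go through the others, one functional after another. I begin with the neighbour of the geometry's own level, which brings a 30.3 kcal/mol barrier in electronic energy above the reactant at its lowest located minimum at B3LYP/def2-SVP//B3LYP-D3(BJ)/def2-SVP in the gas phase. The same single point comes with a reaction energy that comes to -4.0 kcal/mol in electronic energy between the reactant and the product, each at its lowest located minimum at B3LYP/def2-SVP//B3LYP-D3(BJ)/def2-SVP in the gas phase.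

I return to the geometry's functional and change the basis set. Here I get a 29.2 kcal/mol barrier in electronic energy above the reactant at its lowest located minimum at B3LYP-D3(BJ)/def2-TZVP//B3LYP-D3(BJ)/def2-SVP in the gas phase. The two ends now stand at a reaction energy that comes to -6.0 kcal/mol in electronic energy between the reactant and the product, each at its lowest located minimum at B3LYP-D3(BJ)/def2-TZVP//B3LYP-D3(BJ)/def2-SVP in the gas phase. What is the shift? In electronic energy in the gas phase, the change from B3LYP-D3(BJ)/def2-SVP to B3LYP-D3(BJ)/def2-TZVP//B3LYP-D3(BJ)/def2-SVP lowers the barrier, counted from the reactant at its lowest located minimum, by 2.1 kcal/mol.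

I change the functional next and take its two basis sets in turn. The first gives me a 31.8 kcal/mol barrier in electronic energy above the reactant at its lowest located minimum at M06-2X/6-311+G(d,p)//B3LYP-D3(BJ)/def2-SVP in the gas phase. Its counterpart for the two ends is a reaction energy that comes to -4.7 kcal/mol in electronic energy between the reactant and the product, each at its lowest located minimum at M06-2X/6-311+G(d,p)//B3LYP-D3(BJ)/def2-SVP in the gas phase. I note the shift. In electronic energy in the gas phase, the change from B3LYP-D3(BJ)/def2-SVP to M06-2X/6-311+G(d,p)//B3LYP-D3(BJ)/def2-SVP moves the barrier, counted from the reactant at its lowest located minimum, by 0.5 kcal/mol: the two values count as about the same.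

The second basis set yields a 28.1 kcal/mol barrier in electronic energy above the reactant at its lowest located minimum at M06-2X/def2-TZVP//B3LYP-D3(BJ)/def2-SVP in the gas phase. Beside it I write a reaction energy that comes to -9.1 kcal/mol in electronic energy between the reactant and the product, each at its lowest located minimum at M06-2X/def2-TZVP//B3LYP-D3(BJ)/def2-SVP in the gas phase. Again I note the shift. In electronic energy in the gas phase, the change from B3LYP-D3(BJ)/def2-SVP to M06-2X/def2-TZVP//B3LYP-D3(BJ)/def2-SVP lowers the barrier, counted from the reactant at its lowest located minimum, by 3.2 kcal/mol.

One functional remains. I read a 32.7 kcal/mol barrier in electronic energy above the reactant at its lowest located minimum at ωB97X-D/def2-SVP//B3LYP-D3(BJ)/def2-SVP in the gas phase. For the ends I write down a reaction energy that comes to -0.6 kcal/mol in electronic energy between the reactant and the product, each at its lowest located minimum at ωB97X-D/def2-SVP//B3LYP-D3(BJ)/def2-SVP in the gas phase. I close with its shift. In electronic energy in the gas phase, the change from B3LYP-D3(BJ)/def2-SVP to ωB97X-D/def2-SVP//B3LYP-D3(BJ)/def2-SVP raises the barrier, counted from the reactant at its lowest located minimum, by 1.4 kcal/mol.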